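`C/[N:8]=[N+:4](\C)[N-:6]C(=O)C(F)(F)F.C1CC1[CH:1]=[CH2:5]>>C[N:8]1[N:4](C)[N:6](C(=O)C(F)(F)F)[C@@H:1](C2CC2)[CH2:5]1`

`CC(=O)[N-:6]/[N+:4](C)=[N:8]/C.C1CC1[CH:1]=[CH2:5]>>CC(=O)[N:6]1[N:4](C)[N:8](C)[CH2:5][C@@H:1]1C1CC1`

The two reactions shown share their class: either one, taken from left to right as drawn, is a 1,3-dipolar cycloaddition of an azimine to an alkene.

Both members share the alkene, in which C1 carries a cyclopropyl ring and is doubly bonded to the methylene carbon C5, and both share an azimine chain of the nitrogens N8, N4 and N6, with a methyl group on N8 and another on N4. On the left-hand side of each reaction stand two separate molecules: the alkene and the azimine, whose N8 is doubly bonded to N4, with a formal positive charge on N4 and a formal negative charge on N6. On the right-hand side stands one molecule, a five-membered ring of N8, N4, N6, C1 and C5 that carries no formal charges. The right-hand side has two bonds that the left-hand side lacks: the new bonds N8-C5 and N6-C1. N8-N4 drops to a single bond, and so does C5-C1. The one group that is changed stands on N6: a trifluoroacetyl group in the trifluoroacetyl member, an acetyl group in the acetyl member. On both sides of each reaction its carbonyl carbon is bonded directly to N6, so the group sits on an atom whose bonds change. The two groups differ at the carbon attached to that carbonyl carbon, two bonds from N6: a trifluoromethyl group in the trifluoroacetyl member, a methyl group in the acetyl member.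

What is compared throughout is the electronic reaction energy in the gas phase; either member's reaction energy is a difference between the separate, relaxed molecules of the two sides: right-hand side less left-hand side; two reaction energies within 1.0 kcal/mol of each other are too close to call; otherwise the more negative one is named as the lower; at neither level is a structure relaxed again: reactants and products stand as optimised at B3LYP-D3(BJ)/def2-SVP.

The reaction energies at B3LYP-D3(BJ)/def2-SVP are -47.2 kcal/mol (the trifluoroacetyl member) and -51.8 kcal/mol (the acetyl member); the difference comes to 4.6 kcal/mol, and the lower value belongs to the acetyl member.

At ωB97M-V/def2-TZVP the trifluoroacetyl member shows a reaction energy of -47.6 kcal/mol, the acetyl member one of -53.5 kcal/mol; the difference comes to 5.9 kcal/mol, and the lower value belongs to the acetyl member.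

The difference, the acetyl member's reaction energy less the trifluoroacetyl member's, is what a formal exchange would cost or give: the acetyl member's reaction forwards together with the trifluoroacetyl member's backwards.

On going from B3LYP-D3(BJ)/def2-SVP to ωB97M-V/def2-TZVP the reaction energy of the trifluoroacetyl member shifts by -0.4 kcal/mol, the one of the acetyl member by -1.7 kcal/mol: the difference goes from -4.6 kcal/mol to -5.9 kcal/mol, a change of 1.3 kcal/mol.

From 222 reactions of this class 300 pairs were formed and counted: the median sizes are 1.4 kcal/mol for the shift of a reaction energy and 0.8 kcal/mol for the change of a difference; in eight pairs out of ten the change stays at 1.4 kcal/mol or less; a lower member can be named at B3LYP-D3(BJ)/def2-SVP in 235 pairs: at ωB97M-V/def2-TZVP the same member is lower in 214, the other in none, and the call is too close in 21; this pair was itself counted for the class.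

On a further pair from this class, the difference at ωB97M-V/def2-TZVP can be put equal to the one at B3LYP-D3(BJ)/def2-SVP, a rule that is off by 1.4 kcal/mol or less eight times out of ten; in 214 of the 235 ranked pairs the lower member stays the same; one reaction energy alone shifts by 1.4 kcal/mol in the median, more than the 0.8 kcal/mol of a difference but short of double; what is measured is the change of level, not the error of either level.

This pair's own difference changes by 1.3 kcal/mol between the two settings, within the rule's 1.4 kcal/mol; at B3LYP-D3(BJ)/def2-SVP as at ωB97M-V/def2-TZVP, the lower reaction energy belongs to the acetyl member.

How often such an estimate holds was counted on some computed cases of the class; for further cases it may hold less often.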